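Let us begin with what we can read off the board. We draw the trifluoromethyl member as `C[B:4](C)[O:6][C:7](C(F)(F)F)=[CH2:8].[CH2:3]=[O:1]>>C[B:4](C)[O:1][CH2:3][CH2:8][C:7](C(F)(F)F)=[O:6]` and the 3-fluorophenyl member as `C[B:4](C)[O:6][C:7](c1cccc(F)c1)=[CH2:8].[CH2:3]=[O:1]>>C[B:4](C)[O:1][CH2:3][CH2:8][C:7](c1cccc(F)c1)=[O:6]`. In each, B4 with its two methyl groups sits on O6, O6 sits on C7, and C7 is doubly bonded to the methylene end C8. Formaldehyde, `[CH2:3]=[O:1]`, brings C3 and O1. The one thing we vary is the group on C7. That atom gains no new bond and loses none as drawn, but it stands next to C8, which gains a bond to C3, and next to O6, which gives up B4. So C8-C3 forms, B4-O1 forms and O6-B4 breaks. At the transition state the reacting atoms form a ring of six atoms, a chair in both members.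

What should the group on C7 do? The forecaster reasoned that the forming C8-C3 bond would carry the barrier. The forecaster argued that a trifluoromethyl group would pull density out of the double bond and leave C8 a poor nucleophile. The 3-fluorophenyl group was thought to withdraw only mildly through the ring. It reasoned that conjugation with the double bond would lend some stabilisation at C7. The forecaster concluded that the 3-fluorophenyl member would have the lower barrier, and it guessed the width of the gap as well.

The level is ωB97M-V/def2-TZVP//B3LYP-D3(BJ)/def2-SVP in the gas phase and the energies are given in electronic energy, unless something else is named; a barrier is counted from the separated molecules. On the direction of the change: the blind forecast that the 3-fluorophenyl member would have the lower barrier holds: the barrier in electronic energy above the separated molecules at ωB97M-V/def2-TZVP//B3LYP-D3(BJ)/def2-SVP in the gas phase for the 3-fluorophenyl member, 0.2 kcal/mol, is lower than that for the trifluoromethyl member, 2.7 kcal/mol. The blind forecast of 3.0 kcal/mol for the gap by which the 3-fluorophenyl member would lie below the other, both barriers taken in electronic energy above the separated molecules at ωB97M-V/def2-TZVP//B3LYP-D3(BJ)/def2-SVP in the gas phase, came out 0.5 kcal/mol too large, which counts as a hit. Read from one member to the other, the barrier in electronic energy above the separated molecules at ωB97M-V/def2-TZVP//B3LYP-D3(BJ)/def2-SVP in the gas phase of the trifluoromethyl member lies 2.5 kcal/mol above that of the 3-fluorophenyl member.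

Now we look inside each transition state. The charges are IAO charges and the bond orders are of Wiberg's kind, in the IAO basis, at B3LYP-D3(BJ)/def2-SVP. The group sits on C7, right beside C8. The bond to ask about now is C8-C3. The share of its change in bond order that C8-C3 has made at the transition state of the trifluoromethyl member, 28%, is larger than that at the transition state of the 3-fluorophenyl member, 10%. Across the ring stands B4-O1, and here the share of its change in bond order that B4-O1 has made at the transition state of the 3-fluorophenyl member, 41%, is smaller than that at the transition state of the trifluoromethyl member, 53%. Then comes O6-B4: the share of its change in bond order that O6-B4 has made at the transition state of the 3-fluorophenyl member, 23%, is smaller than that at the transition state of the trifluoromethyl member, 32%.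

Within each member we can set the bonds side by side. B4-O1 is further along than C8-C3 at the transition state of the 3-fluorophenyl member, and B4-O1 is further along than C8-C3 at the transition state of the trifluoromethyl member. At the transition state of the trifluoromethyl member, B4-O1 is further along than O6-B4, and at the transition state of the trifluoromethyl member, O6-B4 and C8-C3 are about equally far along. Along the path as a whole, the transition state is early in both members.

Turning to the charges on the ring atoms, the two members are about the same in the charge on C8 and the charge on B4, all at the transition state. On the formaldehyde side, the charge on O1 at the transition state of the trifluoromethyl member, -0.28 e, is more negative than that at the transition state of the 3-fluorophenyl member, -0.24 e. At the carbon of that molecule, the charge on C3 at the transition state of the trifluoromethyl member, 0.11 e, is more negative than that at the transition state of the 3-fluorophenyl member, 0.14 e.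

The end of the step comes next: the reaction energy in electronic energy between the separate, relaxed molecules of the two sides at ωB97M-V/def2-TZVP//B3LYP-D3(BJ)/def2-SVP in the gas phase for the 3-fluorophenyl member, -34.7 kcal/mol, is lower than that for the trifluoromethyl member, -30.8 kcal/mol. A second pair of barriers stands beside the first: the barrier in electronic energy above the separated molecules at B3LYP-D3(BJ)/def2-SVP in the gas phase for the trifluoromethyl member, -1.9 kcal/mol, is higher than that for the 3-fluorophenyl member, -3.3 kcal/mol.

That leaves the oxygen that starts out on boron. The charge on O6 at the transition state of the trifluoromethyl member, -0.33 e, is more positive than that at the transition state of the 3-fluorophenyl member, -0.38 e. Does the charge on O6 go along with the barrier here?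

In this pair the lower barrier in electronic energy above the separated molecules at ωB97M-V/def2-TZVP//B3LYP-D3(BJ)/def2-SVP in the gas phase goes with the more negative charge on O6 at the transition state.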